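The forecaster could see the structures, the bonds that change, the level and the medium, and it could see no number of the calculation. The structures are these: `C[C:8](C)=[N+:5]=[N-:2].c1cncc(C[C:7]#[CH:9])c1>>C[C:8]1(C)[N:5]=[N:2][C:7](Cc2cccnc2)=[CH:9]1`.

As drawn, from left to right, this step is a 1,3-dipolar cycloaddition of a diazo compound to an alkyne.

Partner A is `C[C:8](C)=[N+:5]=[N-:2]`, which bears N2, N5 and C8, and partner B is `[CH:9]#[C:7]Cc1cccnc1`, which bears C7 and C9. In partner A, C8 bears two methyl groups and is double-bonded to N5, which carries the positive formal charge, and the negative one sits on the terminal N2. In partner B, C7 and C9 are joined by the triple bond. C7 bears the methylene that leads to the pyridine ring, and C9 bears a hydrogen. Two bonds form, C8-C9 and N2-C7, and the drawn product holds a five-membered ring of C8, N5, N2, C7 and C9.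

How high should the barrier be? The forecaster reasoned that the two methyl groups on C8 would make partner A a more reactive dipole. It reasoned that the methylene would insulate the pyridine ring from the alkyne. The forecaster inferred from these points a single figure for the barrier above the complex of the two partners.

How long should the two new bonds be at the transition state? The forecaster expected C8-C9 to be the shorter one because the nucleophilic carbon end of the dipole should attack the terminal carbon C9. The forecaster expected N2-C7 to be the longer one because the nitrogen end should be the less nucleophilic terminus and because the substituent on C7 should hold that bond back.

What should the transition state look like? The forecaster reasoned that both partial bonds would still be long. It concluded that the energy released on forming two sigma bonds would make the transition state early.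

Is there one saddle point between the two ends? The structure found has a single imaginary frequency of 434i cm-1. The path has a single stage. Of the stretching of the two forming bonds in the imaginary mode, C8-C9 makes up 63%.

How long is the carbon-carbon contact? The optimised structure has C8-C9 measuring 2.23 Å at the transition state, and the forecast of 2.20 Å for C8-C9 proved 0.03 Å too short, which counts as a hit.

The carbon-nitrogen contact comes next. The same structure shows N2-C7 measuring 2.38 Å. The forecast of 2.50 Å for N2-C7 proved 0.12 Å too long, which counts as a hit. For comparison, the finished ring has C8-C9 measuring 1.50 Å at the product end of the path and N2-C7 measuring 1.44 Å.

How far have the bonds come at the saddle point? By bond order is meant the Wiberg bond order in the IAO basis, by charge the IAO charge, at B3LYP-D3(BJ)/def2-SVP. The two new bonds stand at a bond order of 0.29 for C8-C9 at the transition state and a bond order of 0.22 for N2-C7. The bonds that the partners bring with them stand at a bond order of 1.29 for C8-N5, a bond order of 2.58 for C9-C7 and a bond order of 2.28 for N5-N2. C8-C9 has made 29% of its change in bond order, and N2-C7 has made 21% of its change in bond order. The two forming bonds have made 25% of their change in bond order on average. The blind forecast that the transition state would be early holds: this is an early transition state.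

Has charge moved between the partners by this point? Partner A has given up 0.12 e of charge at the transition state, and partner B has taken up 0.12 e of charge at the transition state.

Which pair of frontier orbitals lies closer? Partner A brings the HOMO of partner A at -5.4 eV at B3LYP-D3(BJ)/def2-SVP and the LUMO of partner A at -1.0 eV at B3LYP-D3(BJ)/def2-SVP. Partner B brings the HOMO of partner B at -7.0 eV at B3LYP-D3(BJ)/def2-SVP and the LUMO of partner B at -0.8 eV at B3LYP-D3(BJ)/def2-SVP. The gap from the HOMO of partner A to the LUMO of partner B at B3LYP-D3(BJ)/def2-SVP, 4.5 eV, is smaller than the gap from the HOMO of partner B to the LUMO of partner A at B3LYP-D3(BJ)/def2-SVP, 5.9 eV.

What does it cost to bend the partners into this shape? The level is ωB97M-V/def2-TZVP//B3LYP-D3(BJ)/def2-SVP in the gas phase, the energies are given in electronic energy and a barrier is counted from the complex of the two partners, unless something else is named. For the deformation, the electronic distortion energy of partner B at B3LYP-D3(BJ)/def2-SVP in the gas phase, 8.1 kcal/mol, is smaller than that of partner A, 14.8 kcal/mol. The 14.8 kcal/mol of electronic energy to distort partner A, the 8.1 kcal/mol of electronic energy to distort partner B and the electronic interaction energy of -13.9 kcal/mol between them add up to the barrier of 9.0 kcal/mol in electronic energy above the separated molecules at B3LYP-D3(BJ)/def2-SVP in the gas phase.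

How much energy does the whole step release? The computed path closes with a reaction energy of -54.7 kcal/mol at ωB97M-V/def2-TZVP//B3LYP-D3(BJ)/def2-SVP in the gas phase, in electronic energy, between the minima at the two ends of the path.

And how high is the climb from the complex? The calculation gives an 18.7 kcal/mol barrier at ωB97M-V/def2-TZVP//B3LYP-D3(BJ)/def2-SVP in the gas phase, in electronic energy, above the complex of the two partners. The blind forecast of 14.0 kcal/mol for the barrier in electronic energy above the complex of the two partners at ωB97M-V/def2-TZVP//B3LYP-D3(BJ)/def2-SVP in the gas phase proved 4.7 kcal/mol too low.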